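In `COC(=O)[C@@:4]12[C@H](OC)[C@H](C)[C@@H:8]([CH:2]=[CH:5]1)[O:1][C:3]2=O>>COC(=O)[C:4]1=[CH:5][CH:2]=[CH:8][C@@H](C)[C@H]1OC.O=[C:3]=[O:1]`, C4 carries a methyl ester group and is bonded to the lactone carbonyl carbon C3, to the alkene carbon C5 and to a ring carbon bearing a methoxy group, whereas C8 carries a hydrogen and is bonded to the lactone oxygen O1, to the alkene carbon C2 and to a ring carbon bearing a methyl group. The step drawn here, read from left to right, is a retro-Diels-Alder loss of carbon dioxide from the bicyclic adduct of a 2-pyrone and an alkene. The left side is a single molecule, a bicyclic lactone with C4 and C8 as its bridgeheads. Three bridges of two atoms each link these bridgeheads: C5 and C2, joined by a double bond; C3 and O1, with a carbonyl oxygen on C3; and the pair of carbons bearing the methoxy and methyl groups. Any two of the three bridges make up a six-membered ring. The right side holds two molecules. One is carbon dioxide, built from C3, O1 and the carbonyl oxygen of C3. The other is a cyclohexadiene bearing the ester, methoxy and methyl groups. Two bonds break, C4-C3 and C8-O1, and no pair of atoms unbonded in the adduct is joined on the product side. C4-C5 rises to a double bond, C2-C8 rises to a double bond, and C5-C2 drops to a single bond. O1-C3 rises to a double bond in carbon dioxide. The four atoms C4, C5, C2 and C8 make up the diene of the ring, with C4 and C8 at its ends. The energies are electronic, in the gas phase; each reaction energy is taken between the separate, relaxed molecules of the two sides; both levels are run on one set of geometries, from B3LYP-D3(BJ)/def2-SVP. At M06-2X/def2-TZVP this step's reaction energy is -10.9 kcal/mol; at ωB97M-V/def2-TZVP it is -8.6 kcal/mol; that is a shift of +2.3 kcal/mol. Among the 384 steps counted for this class, the median shift is +1.8 kcal/mol, with eight of ten between +1.4 kcal/mol and +2.4 kcal/mol; among those counted, this step lies inside that span. For a further step in this class, the class's rule gives that step's reaction energy at ωB97M-V/def2-TZVP as the one at M06-2X/def2-TZVP plus 1.8 kcal/mol, with a margin of 0.6 kcal/mol (how far that span reaches from its median); that margin is on the change of level alone. Worked on this step, -10.9 kcal/mol plus 1.8 kcal/mol makes -9.1 kcal/mol; the value computed at ωB97M-V/def2-TZVP is -8.6 kcal/mol; the two values lie 0.5 kcal/mol apart, inside the margin.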